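`O=[C:1]1[CH:3]=[C:2](C(F)(F)F)[C@@H:4]1Oc1ccccc1>>O=[C:1]=[CH:3]/[C:2](C(F)(F)F)=[CH:4]/Oc1ccccc1`

`C[Si](C)(C)[C@@H:4]1[C:1](=O)[CH:3]=[C:2]1C(F)(F)F>>C[Si](C)(C)/[CH:4]=[C:2](\C(F)(F)F)[CH:3]=[C:1]=O`

As drawn, from left to right, either reaction is an electrocyclic ring opening of a cyclobutenone to a vinylketene.

The single change between the two structures is the group on C4: the phenoxy member carries a phenoxy group there, bound through its oxygen, and the trimethylsilyl member carries a trimethylsilyl group, bound through silicon, which also holds three methyl groups. The rest of the drawing is common to both members. Each reactant has a four-membered ring of the carbons C1, C3, C2 and C4. C1 is the ring carbonyl carbon, bonded to C3 and C4. C3 bears one hydrogen and is joined to C2 by the ring double bond. C2 bears a trifluoromethyl group and is singly bonded to C4. C4 bears one hydrogen beside the varied group and is a stereocentre as drawn.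

The bond changes are the same in both members. C1-C4 breaks, and the ring opens. C1-C3 rises to a double bond, C3-C2 drops to a single bond, and C2-C4 rises to a double bond. The varied group therefore sits on an atom that loses a bond: C4 is one end of C1-C4. Each product is an open chain. Its ketene unit consists of the oxygen, C1 and C3, with C1 as the central carbon, and C3 is attached to the alkene carbon C2. The varied group stands on C4, the other alkene carbon, at the end of the chain.

Two barriers that lie 1.0 kcal/mol or less apart count as too close to call; the zero of both barriers is the reactant at its lowest located minimum; the geometries come from the gas phase for both media; electronic energy and the level B3LYP-D3(BJ)/def2-SVP apply to every barrier here. The phenoxy member comes to a barrier of 21.1 kcal/mol in the gas phase, the trimethylsilyl member to one of 25.5 kcal/mol, a gap of 4.4 kcal/mol with the phenoxy member as the lower. The phenoxy member's barrier stands at 22.1 kcal/mol and the trimethylsilyl member's at 26.7 kcal/mol in a conductor-like polarizable continuum model of acetonitrile: the two lie 4.6 kcal/mol apart, and the phenoxy member has the lower barrier. The barriers move by +1.0 kcal/mol for the phenoxy member and by +1.2 kcal/mol for the trimethylsilyl member between the gas phase and the conductor-like model of acetonitrile; the trimethylsilyl member's barrier less the phenoxy member's makes a gap of +4.4 kcal/mol before the change and of +4.6 kcal/mol after, a move of 0.2 kcal/mol. Taking the counted pairs of the class together, 350 pairs of 307 reactions, a gap moves by 0.4 kcal/mol in the median where a barrier moves by 1.4 kcal/mol (sizes alone), and by 0.7 kcal/mol or less in eight pairs of ten; taken over the 237 pairs whose gap is called in the gas phase: the same order in the conductor-like model of acetonitrile in 213, the other order in none, too close to call in 24; this pair is one of those counted. Should a further pair of this class come up, the gap in the conductor-like model of acetonitrile is estimated as the gap in the gas phase, plus or minus 0.7 kcal/mol in eight cases of ten; against a gap's 0.4 kcal/mol, a barrier's own median move is 1.4 kcal/mol: twice as much or more; how true the continuum model is lies outside these numbers. This pair's gap moves by 0.2 kcal/mol, within the allowance of 0.7 kcal/mol; the phenoxy member has the lower barrier in the gas phase and in the conductor-like model of acetonitrile alike: the order holds.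

How often such an estimate holds was counted on some computed cases of the class; for further cases it may hold less often.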